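Which bonds have to be made, and which broken, in `CCC[C:9](=[O:1])[CH:3]=[C:6]=[O:5].[CH2:8]=[O:4]>>CCC[C:9]1=[CH:3][C:6](=[O:5])[O:4][CH2:8][O:1]1`? Two have to be made: O1-C8 and C6-O4. As for breaking, you will find no pair of atoms that comes apart. As drawn, from left to right, this step is a [4+2] cycloaddition of an alpha-oxoketene with a carbonyl compound to a 1,3-dioxin-4-one.

Now take the two molecules in turn, and keep your eye on the labels. What do you have in the partner with the chain? Read along it from the propyl group: you meet C9, then C3, then C6, then O5. C9 is the ketone carbon. It holds O1 as its carbonyl oxygen, it bears the propyl group, and it is joined to C3. C3 carries one hydrogen and sits between the ketone carbon and the ketene carbon. C6 is that ketene carbon: it is double-bonded to C3 and to O5, and it bears no hydrogen at all.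

And the other partner? It is formaldehyde, with C8 double-bonded to O4. C8 bears two hydrogens, so no group of any kind sits on that carbon.

Which atoms meet? O1, the ketone oxygen, goes onto C8, the formaldehyde carbon. O4, the formaldehyde oxygen, goes onto C6, the ketene carbon. Each new bond therefore joins an oxygen to a carbon.

What has to happen to the bonds already there? C8-O4 drops to a single bond. O1-C9 drops to a single bond. C3-C6 drops to a single bond. C9-C3 rises to a double bond. O5 is drawn doubly bonded to C6 on both sides of the arrow.

What do you get in the end? Count round the product ring: C9, C3, C6, O4, C8, O1, and back to C9. That makes six ring atoms, four bonds of the ring being to oxygen. C8 is now a methylene carbon between the ring oxygens O1 and O4, with its two hydrogens in place. C6 holds O5 outside the ring and O4 inside it, which gives you an ester group within the ring. C9 still bears the propyl group, and C3 still carries its one hydrogen.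

A bond's progress is the share made of its change in Wiberg bond order from end to end of the path; the energies, electronic, in the gas phase, at B3LYP-D3(BJ)/def2-SVP, count from the complex of the two partners. The step has a barrier of 4.0 kcal/mol and a reaction energy of -30.0 kcal/mol. The saddle point has O1-C8 at 2.19 Å (bond order 0.17) and C6-O4 at 2.20 Å (bond order 0.15). At the saddle point the two forming bonds have come 15% of their way on the mean; its class, 179 steps computed alike, has a median of 23%, with eight of ten from 17% to 31%: this step lies under the lower end of that span. These steps split at their median reaction energy, -23.6 kcal/mol: the more downhill half has its saddle points at a median of 21%, the other half at 26%: in this class the bonds have come less far at the saddle points of the more downhill steps; this step is of the more downhill half. Three classes, computed alike and ordered by their median reaction energies, each with that median and, behind it, the median of how far the bonds have come at its saddle points: a 1,3-dipolar cycloaddition of a nitrile imine to a nitrile, 63 steps: -79.2 kcal/mol, 17%; this step's class, 179 steps: -23.6 kcal/mol, 23%; a loss of carbon dioxide from a 4-alkylidene beta-lactone to an allene, 60 steps: -3.3 kcal/mol, 61%. Within 8 points of the median of this step's class: there lie eight of ten or more of its steps, and so much a next step of the class has to allow for; less far the more downhill that next step is.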